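`N#C[C:9]1=[C:6](c2cc(F)cc(F)c2)[C@@H:2]2O[C@H:1]1[CH:8]=[CH:5]2`

Start with what sits on the reacting atoms. C9 carries the cyano group, C6 carries a difluorophenyl ring, and these two carbons are joined by a double bond. C1 and C2 are the bridgehead carbons, each with one hydrogen, and a single oxygen bridges them. C1 is bonded to C9 and C2 to C6. C1 also connects to C8 and C2 to C5, and C5-C8 is drawn as a double bond.

The step as drawn is `N#C[C:9]1=[C:6](c2cc(F)cc(F)c2)[C@@H:2]2O[C@H:1]1[CH:8]=[CH:5]2>>N#C[C:9]#[C:6]c1cc(F)cc(F)c1.o1[cH:2][cH:5][cH:8][cH:1]1`. As drawn, from left to right, this step is a retro-Diels-Alder loss of an alkyne from a 7-oxanorbornadiene to a furan. On paper, C2-C6 and C1-C9 break and C9-C6 rises to a triple bond. C2-C5 and C8-C1 rise to double bonds, while C5-C8 drops to a single bond.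

The forecaster reasoned that only these bonds would change, so the step should run in one stage through one transition state. The forecaster thought that the furan ring and the conjugated alkyne would pull the step forward, but it argued that two full bonds still had to stretch. The forecaster judged the barrier from that balance. The forecaster reasoned that the cyano group would stabilise charge or radical character at C9 better than the difluorophenyl ring could at C6. The forecaster expected C1-C9 to change before C2-C6 within the same event. The forecaster reasoned that both bonds would have to stretch a good deal before the furan ring and the alkyne paid back, so the transition state should be central.

For the numbers along the path, the level is B3LYP-D3(BJ)/def2-SVP in the gas phase and the energies are given in electronic energy, unless something else is named; a barrier is counted from the minimum at the reactant end of the path. By bond order is meant the Wiberg bond order in the IAO basis, by charge the IAO charge.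

The two bonds to watch on the climb are C2-C6 and C1-C9. 26% into the stretch of the path in which the bonds change, the electronic energy at B3LYP-D3(BJ)/def2-SVP in the gas phase stands at 26.6 kcal/mol above the minimum at the reactant end of the path; C2-C6 is 1.81 Å long (bond order 0.73), C1-C9 is 2.05 Å long (0.57).

Where does the transition state lie? The transition state comes at 45% of the stretch of the path in which the bonds change. The blind forecast that the transition state would be central does not hold: judged by how far the bond changes have come, the transition state is late.

Do C1-C9 and C2-C6 change together or one after the other? C1-C9 reaches half of its change at 33% of the stretch of the path in which the bonds change, and C2-C6 reaches half of its change at 43% of that stretch. As for the sequence, the blind forecast that C1-C9 would change before C2-C6 along the path has the numbers leaning in its favour: they put C1-C9 ahead, though not by enough on every measure for a firm call. The forecast that the path would run in one stage holds: the path has a single stage.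

How high is the pass? The calculation gives a barrier of 39.8 kcal/mol in electronic energy above the minimum at the reactant end of the path at ωB97M-V/def2-TZVP//B3LYP-D3(BJ)/def2-SVP in the gas phase. Beside it stands a barrier of 32.9 kcal/mol in electronic energy above the minimum at the reactant end of the path at B3LYP-D3(BJ)/def2-SVP in the gas phase. The blind forecast of 30.0 kcal/mol for the barrier in electronic energy above the minimum at the reactant end of the path at B3LYP-D3(BJ)/def2-SVP in the gas phase was 2.9 kcal/mol too low.

Then look again at C2-C6 and C1-C9 on the way down. 98% into the stretch of the path in which the bonds change, the electronic energy at B3LYP-D3(BJ)/def2-SVP in the gas phase stands at 21.3 kcal/mol above the minimum at the reactant end of the path; C2-C6 is 2.67 Å long (bond order 0.06), C1-C9 is 2.78 Å long (0.04).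

The point at 98% of that stretch is not the path's end: its energy stands 12.6 kcal/mol above the minimum at the product end of the path. Last comes a reaction energy in electronic energy between the minima at the two ends of the path at B3LYP-D3(BJ)/def2-SVP in the gas phase that comes to 8.7 kcal/mol.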